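Notes for later, this one step. Start at the reactant end of the path, where every bond stands as drawn in `CC(C)(C)C[CH2:5][c:4]1[n:3][o:2][c:6](=O)[o:7]1`. The heart of this molecule is a five-membered ring. Going round it: C4 is bonded to N3, N3 to O2, O2 to C6, C6 to O7, and O7 back to C4. That makes three heteroatoms in the ring, two oxygens and a nitrogen, with two carbons between them. C6 also carries a carbonyl oxygen outside the ring, and C4 carries the open chain through C5.

The whole change in one line: `CC(C)(C)C[CH2:5][c:4]1[n:3][o:2][c:6](=O)[o:7]1>>CC(C)(C)C[CH2:5][N:3]=[C:4]=[O:7].O=[C:6]=[O:2]`.

The step drawn here, read from left to right, is a loss of carbon dioxide from a dioxazolone to an isocyanate (the Lossen type).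

Two molecules stand at the far end of the path. One is `CC(C)(C)CCN=C=O`, where the chain now sits on nitrogen, and the other is `O=[C:6]=[O:2]`, built from C6, O2 and the carbonyl oxygen. So the ring comes apart into two pieces, and the chain changes its point of attachment on the way.

Bond by bond, as drawn, one bond forms and three break. C5-N3 forms, which puts the chain on the ring nitrogen. C5-C4 breaks, which takes the chain off the ring carbon that held it. N3-O2 breaks, opening the ring at the nitrogen-oxygen link. C6-O7 breaks, opening the ring on its other side, so the atoms C6 and O2 part from the atoms N3, C4 and O7. Two further bonds stay in place and change their order. C4-O7 rises to a double bond, giving the carbon-oxygen end of the isocyanate. O2-C6 rises to a double bond, giving the second carbon-oxygen double bond of the carbon dioxide.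

Now what sits at the reacting atoms. C5 is a methylene carbon with two hydrogens, and its other neighbour is a second methylene carbon. That second methylene carries a tert-butyl group, so the branching carbon stands two bonds away from C5. C4 bears C5 as its one substituent. N3, O2 and O7 carry no group at all, and C6 bears its carbonyl oxygen. Every atom of the chain beyond C5 stands in the isocyanate as it stood in the reactant, tert-butyl group included.

How far a bond has come means the share that it has made of its change in Wiberg bond order between the path's two ends; energies are electronic, at B3LYP-D3(BJ)/def2-SVP, in the gas phase, counted from the minimum at the reactant end of the path. 38.5 kcal/mol is the barrier, -43.5 kcal/mol the reaction energy. The saddle point in numbers: C5-N3 2.20 Å (bond order 0.15), C5-C4 1.57 Å (bond order 0.82), N3-O2 1.94 Å (bond order 0.34) and C6-O7 2.19 Å (bond order 0.17). The 65 steps of its class, computed alike, have a median of 45% for how far the four forming and breaking bonds have come at the saddle point, and eight of ten lie between 44% and 46%; here it is 46% on the mean: this step lies at the upper edge of that span. Of these steps the half with a reaction energy of -46.0 kcal/mol or under has its saddle points at a median of 45%, the other half at 46%: in this class the two halves do not part clearly; this step is of the less downhill half. Over 87 classes computed alike the classes' saddle points lie at a median of 27% in the most downhill third of the classes, by their median reaction energies (-107.9 kcal/mol to -31.5 kcal/mol), of 39% in the middle third and of 51% in the third at the uphill end (-9.5 kcal/mol to +39.7 kcal/mol); this step's class, at -46.0 kcal/mol, stands in the first third; for related steps textbooks know this direction, the more downhill the earlier the saddle point, as the Hammond postulate.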